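`F[B-:7](F)([CH2:8][CH:5]=[CH2:3])[N+:4](C1OCCO1)=[CH2:9]>>F[B:7](F)[N:4](C1OCCO1)[CH2:9][CH2:3][CH:5]=[CH2:8]`

`COC(=O)C[N+:4]([B-:7](F)(F)[CH2:8][CH:5]=[CH2:3])=[CH2:9]>>COC(=O)C[N:4]([B:7](F)F)[CH2:9][CH2:3][CH:5]=[CH2:8]`

Taken from left to right as drawn, each of the two reactions is a transfer of the allyl group from boron to the imine carbon within the adduct of an allylborane with an imine, over a ring of six, giving an aminoborane.

The single change between the two structures is the group on N4: a 1,3-dioxolan-2-yl ring in the 1,3-dioxolan-2-yl member, a (methoxycarbonyl)methyl group in the (methoxycarbonyl)methyl member. On the left-hand side of each reaction stands one molecule in which B7 bears two fluorine atoms, N4 and the allyl group, attached through C8. B7 carries a formal negative charge, and N4 carries a formal positive charge and a double bond to the methylene carbon C9. Within the allyl group, C5 is joined to C8 by a single bond and to C3 by a double bond. On the right-hand side stands one uncharged molecule, in which an open chain runs from N4 through C9, C3 and C5 to C8. For both members, C3-C9 forms and C8-B7 breaks. C5-C8 rises to a double bond, C3-C5 drops to a single bond, and N4-C9 drops to a single bond. On each side the group is attached directly to N4, an atom whose bond to C9 changes. In the 1,3-dioxolan-2-yl member, the ring carbon between the two oxygen atoms is the atom on N4, and the oxygen atoms and the remaining ring carbons lie further off. In the (methoxycarbonyl)methyl member, a methylene carbon is the atom on N4, and the ester group on that carbon lies further off.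

For both members the reaction energy is taken between the reactant and the product, each at its lowest located minimum, right-hand side less left-hand side; a difference of 1.0 kcal/mol or less is too close to call; above that, the lower reaction energy is the more negative or less positive one; the same structures, those optimised at B3LYP-D3(BJ)/def2-SVP, are used at both levels; the reaction energies compared are electronic ones, for the gas phase.

At B3LYP-D3(BJ)/def2-SVP, -27.1 kcal/mol is computed as the reaction energy of the 1,3-dioxolan-2-yl member, -25.7 kcal/mol as that of the (methoxycarbonyl)methyl member: the 1,3-dioxolan-2-yl member is lower in reaction energy by 1.4 kcal/mol.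

At B3LYP-D3(BJ)/def2-TZVP the 1,3-dioxolan-2-yl member shows a reaction energy of -26.0 kcal/mol, the (methoxycarbonyl)methyl member one of -25.6 kcal/mol: a difference of 0.4 kcal/mol, too close to call.

On paper, the (methoxycarbonyl)methyl member's reaction forwards and the 1,3-dioxolan-2-yl member's backwards add up to an exchange, whose energy is the (methoxycarbonyl)methyl member's reaction energy less the 1,3-dioxolan-2-yl member's.

From B3LYP-D3(BJ)/def2-SVP to B3LYP-D3(BJ)/def2-TZVP, +1.1 kcal/mol is the shift of the 1,3-dioxolan-2-yl member's reaction energy and +0.1 kcal/mol that of the (methoxycarbonyl)methyl member's; that takes the difference from +1.4 kcal/mol to +0.4 kcal/mol: a change of 1.0 kcal/mol.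

Within the class (182 counted pairs from 134 reactions), the median sizes are 0.9 kcal/mol for the shift of a reaction energy and 0.4 kcal/mol for the change of a difference; in eight pairs out of ten the change stays at 0.8 kcal/mol or less; for the 102 pairs that can be ranked at B3LYP-D3(BJ)/def2-SVP, the ranking at B3LYP-D3(BJ)/def2-TZVP is the same in 90, reversed in none and too close to call in 12; the pairs counted for the class include this pair.

On a further pair from this class, the difference at B3LYP-D3(BJ)/def2-SVP is kept as the estimate at B3LYP-D3(BJ)/def2-TZVP, with 0.8 kcal/mol either way covering eight cases out of ten; of the 102 ranked pairs the ranking survives in 90; for a single reaction energy the median shift is 0.9 kcal/mol: at least twice a difference's 0.4 kcal/mol; the counts compare one setting with the other and give no verdict on either level.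

This pair: a change of 1.0 kcal/mol in the difference, outside the 0.8 kcal/mol that covers eight pairs in ten; at B3LYP-D3(BJ)/def2-SVP the lower reaction energy belongs to the 1,3-dioxolan-2-yl member; at B3LYP-D3(BJ)/def2-TZVP the call is too close.

How often such an estimate holds was counted on some computed cases of the class; for further cases it may hold less often.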